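Reading the groups off `[H]/N=[C:7](/O)[C:9](=[C:8](N)N)[NH2:2]>>[H]/N=[C:7](/O)[C:8](N)(N)[C-:9]=[NH2+:2]`: C8 carries two amino groups and is double-bonded to C9; C9 carries one amino group, whose nitrogen is N2, and a single bond to C7; C7 carries a hydroxyl group and a doubly bonded nitrogen with one hydrogen on it. Its class: steps of two public data sets, computed anew, in which bonds between the same elements form, break and change their order in the same pattern.

The reactant has no ring and no formal charge as drawn. Four nitrogens and one oxygen sit on its three carbons, and each of those carbons carries at least one of them. Of the four labelled atoms, three are carbons and N2 is the amino nitrogen on C9. The two drawn structures are isomers, with every atom kept and the connections among these four atoms changed.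

C7 is the atom that changes its partner: C7-C9 breaks and C7-C8 forms in the same step, with the hydroxyl group and the doubly bonded nitrogen still on C7. C9-C8 drops to a single bond, and C9-N2 rises to a double bond. No hydrogen moves: N2 has two hydrogens on both sides, and the two amino groups stay on C8. At the saddle point C7, C8 and C9 form a three-membered ring, and C9-N2 lies outside it.

New in the product is the C7-C8 bond, which puts C8 in the middle of the three-carbon chain. C8 now bears C7, C9 and its two amino groups, all by single bonds. C9 has two neighbours, C8 and N2, with a formal minus charge on C9 and a formal plus charge on N2.

Barriers from the minimum at the reactant end of the path, in electronic energy, in the gas phase, on geometries optimised at B3LYP-D3(BJ)/def2-SVP. Between M06-2X/def2-TZVP and ωB97M-V/def2-TZVP this step's barrier moves by -0.8 kcal/mol: from 69.2 kcal/mol to 68.4 kcal/mol. For that change the class's median is -0.3 kcal/mol over 116 steps computed alike; eight of ten lie between -1.1 kcal/mol and +0.6 kcal/mol; this step lies inside that span. The class's median move, -0.3 kcal/mol, is small: what counts on a next step of this class computed alike is the allowance: the barrier at M06-2X/def2-TZVP with the median added came within 0.9 kcal/mol of the barrier at ωB97M-V/def2-TZVP in eight of ten or more of these steps. For this step too the sum came within the allowance: 68.9 kcal/mol, 0.5 kcal/mol from its barrier at ωB97M-V/def2-TZVP; taken as it is, the barrier at M06-2X/def2-TZVP misses that at ωB97M-V/def2-TZVP by 0.8 kcal/mol; this step is itself among the 116 steps counted.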